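`c1cc([C:7]2=[CH:4][C@H:8]([SiH3:9])[CH:5]=[CH:1]2)co1`

Si9-C8 has to break and Si9-C5 has to form: keep those two bonds in view as you read the reaction, `c1cc([C:7]2=[CH:4][C@H:8]([SiH3:9])[CH:5]=[CH:1]2)co1>>c1cc([C:7]2=[CH:1][C@@H:5]([SiH3:9])[CH:8]=[CH:4]2)co1`. As drawn, from left to right, this step is a [1,5]-sigmatropic shift of a silyl group around a cyclopentadiene ring.

What are you looking at on each side? On the left you have a five-membered carbon ring with its double bonds at C7-C4 and C5-C1. The remaining ring atom, C8, is saturated and carries the silyl group and a hydrogen. On the right you have the same five ring carbons, now with the double bonds at C1-C7 and C8-C4, and the silyl group and a hydrogen sit on C5. Strip away the labels and the two drawings have the same skeleton, with opposite handedness at the ring carbon that bears silicon. The labels are what let you follow the atoms.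

So where does the silyl group go? It moves from C8 to C5, and these two atoms are direct neighbours in the ring. Si9 loses its link to C8 and gains its link to C5.

What has to happen to the rest of the ring? Count the double bonds with me. C8-C4 rises to a double bond, and C1-C7 rises to a double bond. C5-C1 drops to a single bond, and C7-C4 drops to a single bond. That makes four ring bonds changing order, alongside the one bond that forms and the one that breaks.

And what does this step carry at those atoms? Look at C7. It has no hydrogen and bears a furan ring, joined through a furan carbon that is not bonded to the furan oxygen. C7 is bonded to C4 and C1, and each of those two carries a hydrogen. C4 links C7 to C8, and C1 links C7 to C5. That places the furan ring two bonds away from each of the two carbons that exchange the silyl group. Si9 keeps its three hydrogens on both sides, and the furan ring stays on C7.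

At B3LYP-D3(BJ)/def2-SVP in the gas phase: electronic energies, counted from the minimum at the reactant end of the path; a bond's progress is the share made of its change in Wiberg bond order between the path's two ends. The step has a barrier of 15.0 kcal/mol and a reaction energy of +0.9 kcal/mol. The saddle point has Si9-C5 at 2.16 Å (bond order 0.43) and Si9-C8 at 2.16 Å (bond order 0.43). At the saddle point the two forming and breaking bonds have come 50% of their way on the mean; its class, 152 steps computed alike, has a median of 51%, with eight of ten from 49% to 54%: this step lies at the lower edge of that span, within a point of its end. Halved at the median of their reaction energies, +1.4 kcal/mol, these steps show a median of 50% at the saddle points of the half with the lower reaction energies and of 52% in the other half: in this class the bonds have come less far at the saddle points of the steps with the lower reaction energies; this step is of the half with the lower reaction energies. Three classes computed alike, in the order of their median reaction energies, each with that median and with the median of how far the bonds have come at its saddle points: a Curtius rearrangement, 165 steps: -47.7 kcal/mol, 35%; a transfer of two hydrogens from formic acid to a carbonyl group, drawn as one step, 66 steps: -17.7 kcal/mol, 42%; this step's class, 152 steps: +1.4 kcal/mol, 51%. In this step's class the bonds have come within 3 points of the class's median in eight of ten or more of the steps: so much to allow for on a next step of the class; less far the lower that next step's reaction energy. At the more reliable ωB97M-V/def2-TZVP the median reaction energy for the Curtius rearrangement would be about -56 kcal/mol in place of -47.7 kcal/mol.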